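Which bonds have to be made and which broken in `C[C:3](=[O:7])[SiH2:6]c1ccc(C#N)cc1>>C[C:3][O:7][SiH2:6]c1ccc(C#N)cc1`?

The bond to make is Si6-O7, and the bond to break is Si6-C3. The step drawn here, read from left to right, is a 1,2-shift of silicon from carbon to oxygen in an acylsilane.

Take the left side atom by atom. It is the acylsilane `C[C:3](=[O:7])[SiH2:6]c1ccc(C#N)cc1`. Its C3 is a carbonyl carbon with three partners: a methyl group, O7 through a double bond, and Si6 through a single bond. Si6 has four bonds, to C3, to two hydrogens and to a carbon of a benzene ring. The ring carbon opposite that one bears a cyano group. O7 is bonded to C3 alone.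

Now the right side, `C[C:3][O:7][SiH2:6]c1ccc(C#N)cc1`, a siloxycarbene in which Si6 has passed from C3 to O7. C3-O7 drops to a single bond, and O7 now links C3 to Si6. C3 has two bonds, one to the methyl carbon and one to O7. It carries no hydrogen, and it is drawn with no formal charge, as is every other atom on both sides.

A reaction energy is the difference between the reactant and the product, each at its lowest located minimum; the comparison is of electronic energies in the gas phase; one set of geometries, optimised at B3LYP-D3(BJ)/def2-SVP, serves both levels. The reaction energy of this step is 25.7 kcal/mol at M06-2X/def2-TZVP, 26.2 kcal/mol at ωB97M-V/def2-TZVP; the shift is +0.5 kcal/mol. Among the 105 steps counted for this class, shifts run from +0.3 kcal/mol to +0.8 kcal/mol in eight cases of ten, with a median of +0.6 kcal/mol; this step, one of those counted, lies inside that span. For a further step in this class, the estimate of the reaction energy at ωB97M-V/def2-TZVP is the value at M06-2X/def2-TZVP plus 0.6 kcal/mol, give or take 0.3 kcal/mol, as far as that span reaches from the median; such a margin covers the move from one level to the other and says nothing of the error left at the second. On this step: 25.7 kcal/mol plus 0.6 kcal/mol gives 26.3 kcal/mol; the value computed at ωB97M-V/def2-TZVP is 26.2 kcal/mol; 0.1 kcal/mol apart, inside the margin.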